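`[CH:1]#[N+:7][O-:9].O=C1CCC[CH:3]=[C:4]1Cl`

Two bonds have to be made, C1-C3 and O9-C4, and nothing in the drawing is cut outright. That much can be read from the structures before any number is asked for. The three-atom partner is `[CH:1]#[N+:7][O-:9]`, with a formal positive charge on N7 and a formal negative charge on O9. The other partner is `O=C1CCC[CH:3]=[C:4]1Cl`, a six-membered ring that holds a keto group next to C4, and C4 also bears the chlorine. The product is `O=C1CCC[C@@H:3]2[CH:1]=[N:7][O:9][C@:4]12Cl`. In it a new five-membered ring shares the C3-C4 edge with the old ring. In the drawing C1-N7 drops to a double bond and C3-C4 drops to a single bond. The reacting atoms C1, N7, O9, C4 and C3 close a ring of five at the transition state.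

What has to be known beyond the drawing? Where do the atoms stand, and what does it cost, near the start of the stretch in which the bonds change? Where on that stretch does the transition state lie? Do the two new bonds grow at the same pace, or does one run in front of the other? How high is the barrier, and does a second level of theory give the same height?

None of these can be settled until the terms are fixed. On bonding, bond orders are Wiberg bond orders in the IAO basis. On energy, energies are given in electronic energy at B3LYP-D3(BJ)/def2-SVP in the gas phase, unless something else is named, and a barrier is counted from the complex of the two partners.

Begin at the reactant end and look at the two gaps that have to close, the one between the carbon atoms and the one between oxygen and the chlorine-bearing carbon. In the calculation, at 3% of the stretch of the path in which the bonds change the electronic energy at B3LYP-D3(BJ)/def2-SVP in the gas phase is 12.0 kcal/mol above the complex of the two partners, with C1-C3 at 2.47 Å (bond order 0.08), O9-C4 at 2.70 Å (0.04).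

The next thing to know is where the top of the path is. The computed path shows that the transition state lies at 25% of the stretch of the path in which the bonds change.

A sceptic then wants to see the same two gaps again beyond the top, near the middle of the stretch, and to read each bond order beside its length. There, at 49% of the stretch of the path in which the bonds change the electronic energy at B3LYP-D3(BJ)/def2-SVP in the gas phase is 6.6 kcal/mol above the complex of the two partners, with C1-C3 at 1.69 Å (bond order 0.80), O9-C4 at 2.36 Å (0.34).

Two points give two readings of each bond, but the question of sequence concerns the whole path. As for the sequence, along the path O9-C4 lags behind C1-C3.

What remains is the height of the climb. On the level of the geometry the reaction has a barrier of 17.7 kcal/mol in electronic energy above the complex of the two partners at B3LYP-D3(BJ)/def2-SVP in the gas phase. Is that height tied to one functional and one basis set? On the same geometries, the second level returns a barrier of 21.2 kcal/mol in electronic energy above the complex of the two partners at ωB97M-V/def2-TZVP//B3LYP-D3(BJ)/def2-SVP in the gas phase.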